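A: In `COB(OC)[C:3]1=[CH:9][C@@H:1]2[CH:2]=[C:11](C)[C@H:10]1[O:4][C:6]2=O>>COB(OC)[c:3]1[cH:10][c:11](C)[cH:2][cH:1][cH:9]1.O=[C:6]=[O:4]`, the bonds to be broken are C1-C6 and C10-O4, and no bond forms between atoms that start apart.

B: What do those two bonds hold in the reactant?

A: A bridge. A six-membered carbon ring runs C3, C9, C1, C2, C11, C10, and the two bridge atoms O4 and C6 span it from C10 to C1. C6 also carries a carbonyl oxygen, which makes the bridge a cyclic ester. Through the bridge run two further six-membered rings, one by way of C2 and C11, the other by way of C9 and C3.

B: Where are the substituents, and what is saturated?

A: The dimethoxyboryl group stands on C3 and the methyl group on C11. The ring has two drawn double bonds, C9-C3 and C2-C11. C1 and C10 are the two saturated ring carbons, each with one hydrogen.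

B: What leaves?

A: O4 and C6 leave with the carbonyl oxygen as `O=[C:6]=[O:4]`. O4-C6 rises to a double bond.

B: And what becomes of the ring?

A: The six ring carbons remain as the benzene ring of `COB(OC)[c:3]1[cH:9][cH:1][cH:2][c:11](C)[cH:10]1`. C1-C2, C1-C9, C11-C10 and C10-C3 gain double-bond character, and C9-C3 and C2-C11 become ring bonds of the arene.

B: Where do the two groups end up on that ring?

A: They stay on their carbons. C10 carries a hydrogen and stands between C3 and C11, which places the boron group and the methyl group meta to each other.

B: How high is the barrier to this one step?

A: Each number in a solvent rests on single points at the gas-phase geometries, in electronic energy at B3LYP-D3(BJ)/def2-SVP, and is set against the gas phase; the barrier is counted from the minimum at the reactant end of the path; up to 0.5 kcal/mol counts as about the same. The calculation gives this step a barrier of 14.5 kcal/mol in the gas phase.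

B: With the conductor-like model, acetonitrile lowers the barrier by 0.8 kcal/mol; toluene lowers it by 0.4 kcal/mol: the second counts as about the same as in the gas phase.

A: With SMD, acetonitrile lowers the barrier by 0.5 kcal/mol; toluene lowers it by 0.2 kcal/mol: both count as about the same as in the gas phase.

B: For each solvent the two continuum models, the conductor-like one and SMD, give barriers within 0.5 kcal/mol of each other.

A: Charges are IAO charges. The labelled atoms are the ring carbons C1, C2, C3, C9, C10 and C11 and the bridge atoms O4 and C6: at them C1-C6 and C10-O4 break, C1-C2, C1-C9, C11-C10, C10-C3 and O4-C6 gain double-bond character, and C9-C3 and C2-C11, drawn double, become ring bonds of the arene.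

B: Signs aside, the labelled atoms bear about as much charge at the transition state as at the reactant end of the path. In every 100 steps computed alike whose labelled atoms bear about as much charge, signs aside, at the transition state, acetonitrile in the conductor-like model lowers the barrier in 46, raises it in 18 and leaves it about the same in 36: this step belongs to the 46 with the lower barrier; in SMD acetonitrile leaves this step's barrier about the same.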